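`c1csc([CH:6]=[CH2:9])c1.Clc1ccc([C:1](=[O:2])[O:4][OH:7])cc1`

Notes to self, reading the drawing first. On the alkene, C6 carries the thiophene ring and one hydrogen, while C9 is the bare methylene end of the vinyl group. On the second molecule, the carbonyl carbon C1 bears a chlorophenyl ring, the carbonyl oxygen O2 and the chain through O4 to O7, and H7 sits on the outer oxygen O7.

As drawn: `c1csc([CH:6]=[CH2:9])c1.Clc1ccc([C:1](=[O:2])[O:4][OH:7])cc1>>c1csc([C@H:6]2[CH2:9][O:7]2)c1.Clc1ccc([C:1]([OH:2])=[O:4])cc1`.

As drawn, from left to right, this step is an epoxidation of an alkene by a peracid (the Prilezhaev reaction).

Reading off the two sides, three bonds form and two break. C9-O7 and C6-O7 form, so O7 ends up on both alkene carbons. O7-O4 breaks. O7-H7 breaks and H7-O2 forms, so H7 moves across to the old carbonyl oxygen. C9-C6 drops to a single bond, C1-O2 drops to a single bond and O4-C1 rises to a double bond.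

Bookkeeping for what comes next: by bond order is meant the Wiberg bond order in the IAO basis, by charge the IAO charge.

The forecaster thought the shift of H7 to O2 would be a consequence of the O7-O4 cleavage, and it expected C9-O7 to change ahead of H7-O2. The forecaster judged that the transition state would be early, since it assumed an activated alkene and a strongly exothermic reaction. The forecaster concluded that all the motions would pass through a single saddle with no intermediate, in one stage. The forecaster argued that the conjugated alkene and the chloro-substituted peracid should both lower the barrier.

Ground rules for the energies: the level is B3LYP-D3(BJ)/def2-SVP in the gas phase and the energies are given in electronic energy, unless something else is named; a barrier is counted from the complex of the two partners.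

Where does the transition state lie? The transition state lies at 26% of the stretch of the path in which the bonds change. The atoms to watch there are C9, O7 and O4: at 26% of the stretch of the path in which the bonds change the electronic energy at B3LYP-D3(BJ)/def2-SVP in the gas phase is 21.0 kcal/mol above the complex of the two partners, with C9-O7 at 1.96 Å (bond order 0.37), C6-O7 at 2.38 Å (0.15), H7-O2 at 1.69 Å (0.13), O7-H7 at 1.00 Å (0.73), O7-O4 at 1.81 Å (0.53).

How far along is that structure? The blind forecast that the transition state would be early holds: the several forming and breaking bonds have made 23% of their change in bond order at the transition state, on average: by that measure (under 40% early, over 60% late) it is early; where it lies on the way, in per cent of the stretch, is another measure.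

Bond against bond, at the transition state, C9-O7 is further along than C6-O7. At the transition state, H7-O2 is less advanced than O7-O4.

How high is the climb? The calculation gives a barrier of 30.2 kcal/mol in electronic energy above the complex of the two partners at ωB97M-V/def2-TZVP//B3LYP-D3(BJ)/def2-SVP in the gas phase. Beside that number stands a barrier of 21.0 kcal/mol in electronic energy above the complex of the two partners at B3LYP-D3(BJ)/def2-SVP in the gas phase. The blind forecast of 14.0 kcal/mol for the barrier in electronic energy above the complex of the two partners at B3LYP-D3(BJ)/def2-SVP in the gas phase was 7.0 kcal/mol too low.

Do the bonds change together or one after the other? The blind forecast that C9-O7 would change before H7-O2 along the path holds: along the path H7-O2 lags behind C9-O7. For the two new bonds to O7, along the path C6-O7 lags behind C9-O7. C9-O7 is half changed at 32% of the stretch of the path in which the bonds change, and C6-O7 is half changed at 79% of that stretch. For the shift of H7, along the path H7-O2 and O7-H7 change together. Along the path O7-H7 lags behind O7-O4.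

Next, the shape of the whole path. The blind forecast that the path would run in one stage does not hold: the path runs in two stages through a single transition state, with no minimum between them.

Now C6-O7 and H7-O2 are the bonds to look at: at 75% of the stretch of the path in which the bonds change the electronic energy at B3LYP-D3(BJ)/def2-SVP in the gas phase is 0.9 kcal/mol below the complex of the two partners, with C9-O7 at 1.42 Å (bond order 0.93), C6-O7 at 2.00 Å (0.39), H7-O2 at 1.50 Å (0.26), O7-H7 at 1.09 Å (0.59), O7-O4 at 2.30 Å (0.07).

At 75% of that stretch the path is not yet at its end: the energy there lies 48.3 kcal/mol above the minimum at the product end of the path. The computed path has a reaction energy in electronic energy between the minima at the two ends of the path at B3LYP-D3(BJ)/def2-SVP in the gas phase that comes to -49.2 kcal/mol.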